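A: How high is the barrier in this step?

B: Take the drawing first. `CC(C)Cc1ccc([C@H](C)[C:1](C2SCCCS2)=[O:2])cc1.[MnH:5]<-1<-2(<-[C-]#[O+])(<-[NH:8](CC[P:6]1(C)C)CC[P:7]2(C)C)<-[C-]#[O+]>>CC(C)Cc1ccc([C@H](C)[C@H:1](C2SCCCS2)[O-:2])cc1.[Mn+:5]<-1<-2(<-[P:7](C)(CC[NH:8]2CC[P:6]1(C)C)C)(<-[C-]#[O+])<-[C-]#[O+]`

A: What happens in it?

B: The step is the shift of a hydride from a pincer complex of manganese to a carbonyl group, as far as the ion pair. In the drawing C1-H5 forms while Mn5-H5 breaks. Behind both geometries and energies stands OrbMol v2 (a neural network potential).

A: What sits on the metal?

B: In the starting complex Mn5 bears two carbon monoxide ligands and an amine pincer with two dimethylphosphino arms. H5 sits on Mn5, and the amine nitrogen N8 carries H8, with one arm running to P6 and the other to P7. On the ketone side, C1-O2 is the carbonyl group, and C1 carries a ring with two sulfur atoms and a carbon that bears a methyl and an isobutylphenyl group.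

A: What do the marks around the metal say?

B: In the drawing an arrow marks a bond for which the ligand gives both electrons. The two molecules form one complex at the start. All three points were computed as singlets.

A: The forecaster saw the drawing, the kind of step, the method and a note on the starting form, and no number. The forecaster judged H5 quite hydridic, with the phosphine arms and the amine pushing density onto the metal against only two carbon monoxide ligands. It reasoned that the sulfur-bearing ring activated C1 moderately, while the branched groups on both flanks crowded the approach of H5. It expected H8 to stay on N8 and hold O2 by a hydrogen bond, steadying the growing negative charge and keeping the barrier modest. It reasoned that separating charge in the gas phase was costly, with nothing to screen the ion pair, yet that the alkoxide stayed tightly held to the cation. The forecaster expected a mildly uphill step, with a carbon-hydrogen bond gained for a weak metal-hydride bond lost. It judged the saddle point somewhat late, with Mn5-H5 stretched and C1-H5 still well short of a full bond.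

B: Now the calculation. OrbMol v2 imitates ωB97M-V/def2-TZVPD; a small network taught at that level on similar steps corrected its electronic energies. Electronic energies include no zero-point energy, while a hydrogen moves in this step. Gas-phase electronic energy is meant, measured from the starting minimum. The step has an 11.9 kcal/mol barrier. Only one starting arrangement and conformer of the partners was followed. On the barrier the forecaster said 13.0 kcal/mol, which is 1.1 kcal/mol too high.

A: And the finish?

B: The step ends 4.2 kcal/mol above its start. The step ends at an ion pair, in which O2 is held by H8 on N8. The drawing omits it, but at the end H5 is still held by Mn5 as well. For the end minus the start the forecast stood at 5.0 kcal/mol, 0.8 kcal/mol too high.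

A: What does the top look like?

B: At the top C1-H5 is 1.68 Å. The guess for C1-H5 in the transition structure, 1.58 Å, ended up 0.10 Å too short. At the top Mn5-H5 reads 1.75 Å. On Mn5-H5 in the transition state the forecaster offered 1.78 Å, which is 0.03 Å too long. At the top O2···H8 stands at 1.78 Å, and N8-H8 is 1.03 Å at the top. At the top O2-C1 is 1.24 Å. Mn5-N8 is 2.15 Å at the top. Mn5-P6 is 2.29 Å at the top, and Mn5-P7 stands at 2.28 Å at the top.

A: Anything else to keep in mind?

B: No bond lengths are given for the start and the end, as too few were checked. The earlier and later steps of the cycle were not calculated.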